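Which bonds change in this step, and how high is its barrier?

Begin with what the drawing shows around the reacting atoms: `C[Si](C)(C)C[C@H:7]([CH:5]=[CH2:4])[O:2][C:6]#[N:1]>>C[Si](C)(C)C/[CH:7]=[CH:5]\[CH2:4][N:1]=[C:6]=[O:2]`. The step drawn here, read from left to right, is a [3,3]-sigmatropic rearrangement of an allylic cyanate or thiocyanate to an isocyanate or isothiocyanate.

Let us take the reactant one atom at a time. C7 carries the oxygen O2, one hydrogen, a vinyl group and a trimethylsilylmethyl group, and as drawn it is a stereocentre. The vinyl group is attached through C5, and C4 is its methylene end, so C5-C4 is the double bond of the reactant. The trimethylsilylmethyl group is attached through its own methylene carbon, which is the one atom between silicon and C7; silicon and its three methyl groups are bonded to no reacting atom. O2 carries the cyano group, in which the carbon C6 is joined to the nitrogen N1 by a triple bond.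

Now the changes between these labelled atoms. O2-C7 breaks. N1-C4 forms, a new bond from the cyano nitrogen to the methylene end of the vinyl group. C7-C5 rises to a double bond, and C5-C4 drops to a single bond. C6-O2 rises to a double bond, and N1-C6 goes from a triple bond to a double bond. At the saddle point the reacting atoms N1, C6, O2, C7, C5 and C4 form a ring of six atoms.

The product is `C[Si](C)(C)C/[CH:7]=[CH:5]\[CH2:4][N:1]=[C:6]=[O:2]`. New in it are the isocyanate group on C4 and a cis double bond between C7 and C5, with the trimethylsilylmethyl group and C4 on the same side; C7 is a stereocentre no longer.

Barriers from the reactant at its lowest located minimum, in electronic energy, in the gas phase, on geometries optimised at B3LYP-D3(BJ)/def2-SVP. This step's barrier is 14.6 kcal/mol at B3LYP/def2-SVP and 11.9 kcal/mol at B3LYP-D3(BJ)/def2-SVP: it moves by -2.7 kcal/mol. The 165 steps of its class computed alike show -1.8 kcal/mol in the median for that change, eight of ten between -2.7 kcal/mol and -0.8 kcal/mol: this step lies at the lower edge of that span. The barrier at B3LYP/def2-SVP with the class's median added came within 1.0 kcal/mol of the barrier at B3LYP-D3(BJ)/def2-SVP in eight of ten or more of these steps: allow for as much on a next step of the class. For this step too the sum came within the allowance: 12.8 kcal/mol, 0.9 kcal/mol from its barrier at B3LYP-D3(BJ)/def2-SVP.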